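Start with the drawing, class: `CO[c:2]1[cH:5][cH:3]o[cH:6]1.c1cc(C[CH:8]=[O:7])co1>>CO[C:2]1=[CH:5][C@H:3]2O[C@@H:6]1[O:7][C@H:8]2Cc1ccoc1`. What sits on the reacting atoms? In the first molecule, C3 and C6 both flank the ring oxygen of the furan, and C6 also neighbours C2, which carries the methoxy group. In the second, C8 is an aldehyde carbon, double-bonded to O7 and carrying a methylene link to a second furan ring. Which new bonds do you need? C3-C8 forms and C6-O7 forms, and the transition state is endo, with the reacting atoms in a ring of six atoms.

As drawn, from left to right, this step is a hetero-Diels-Alder reaction of a diene with a heterodienophile.

What would you expect from these structures? The forecaster reasoned that the methoxy group would polarize the ring and make C3 the nucleophilic end toward C8, but that is mistaken, as this group makes C6 the nucleophilic end. The forecaster thought that this supposed charge matching would lower the barrier. The forecaster judged that the group on the aldehyde would do little to the carbonyl. And the overall energy? The forecaster expected the two new sigma bonds to release energy. The forecaster reasoned that the furan ring would give up its stabilization and that the bicyclic product would pay a price. The forecaster concluded that the reaction would come out close to thermoneutral.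

Now, how high is the barrier? What follows is electronic energy at ωB97M-V/def2-TZVP on geometries from B3LYP-D3(BJ)/def2-SVP in the gas phase, with each barrier counted from the separated molecules, wherever nothing else is named. The climb comes to a 23.4 kcal/mol barrier in electronic energy above the separated molecules at ωB97M-V/def2-TZVP//B3LYP-D3(BJ)/def2-SVP in the gas phase. The blind forecast of 27.0 kcal/mol for the barrier in electronic energy above the separated molecules at ωB97M-V/def2-TZVP//B3LYP-D3(BJ)/def2-SVP in the gas phase turned out 3.6 kcal/mol too high.

Now walk through the kinds of energy. Zero-point energy brings you to a 25.4 kcal/mol barrier in electronic energy with zero-point energy above the separated molecules at ωB97M-V/def2-TZVP//B3LYP-D3(BJ)/def2-SVP in the gas phase. The enthalpy of activation is the difference in heat content between the transition state and the starting molecules at a given temperature. For this step you have a 24.5 kcal/mol barrier in enthalpy above the separated molecules at ωB97M-V/def2-TZVP//B3LYP-D3(BJ)/def2-SVP in the gas phase. What does free energy say? Here you find a 39.3 kcal/mol barrier in free energy (harmonic, 1 atm) above the separated molecules at ωB97M-V/def2-TZVP//B3LYP-D3(BJ)/def2-SVP in the gas phase. Treat the low modes differently and you read a 39.9 kcal/mol barrier in free energy (low modes after Grimme, 1 atm) above the separated molecules at ωB97M-V/def2-TZVP//B3LYP-D3(BJ)/def2-SVP in the gas phase. Change the standard state as well and the same saddle point shows a 38.0 kcal/mol barrier in free energy (low modes after Grimme, 1 M) above the separated molecules at ωB97M-V/def2-TZVP//B3LYP-D3(BJ)/def2-SVP in the gas phase.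

From where do you count? The two partners can also start as a complex, and that zero yields a 29.2 kcal/mol barrier in electronic energy above the complex of the two partners at ωB97M-V/def2-TZVP//B3LYP-D3(BJ)/def2-SVP in the gas phase. In free energy, the complex gives a 32.4 kcal/mol barrier in free energy (low modes after Grimme, 1 M) above the complex of the two partners at ωB97M-V/def2-TZVP//B3LYP-D3(BJ)/def2-SVP in the gas phase.

Where does the step lead? The path ends with a 6.6 kcal/mol reaction energy in electronic energy between the minima at the two ends of the path at ωB97M-V/def2-TZVP//B3LYP-D3(BJ)/def2-SVP in the gas phase. The geometry level returns a 12.3 kcal/mol reaction energy in electronic energy between the minima at the two ends of the path at B3LYP-D3(BJ)/def2-SVP in the gas phase. The two sides show a -4.9 kcal/mol reaction energy in electronic energy between the separate, relaxed molecules of the two sides at ωB97M-V/def2-TZVP//B3LYP-D3(BJ)/def2-SVP in the gas phase. The blind forecast of -3.0 kcal/mol for the reaction energy in electronic energy between the separate, relaxed molecules of the two sides at ωB97M-V/def2-TZVP//B3LYP-D3(BJ)/def2-SVP in the gas phase turned out 1.9 kcal/mol too high, which counts as a hit.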